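`COC(=O)C[C:9]1=[C:2](C(=O)OC)[C@H:3]2O[C@@H:5]1[CH:1]=[CH:8]2`

Begin with the groups around the reacting atoms. C2 carries an ester group directly, and C9 carries a methylene that holds a second ester group. C2 stands next to C3, and C9 stands next to C5. C3 and C5 each hold one hydrogen and share the bridging oxygen, while C1 and C8 each hold one hydrogen and are joined by a double bond. Here is the whole step, so you can check each of these atoms for yourself: `COC(=O)C[C:9]1=[C:2](C(=O)OC)[C@H:3]2O[C@@H:5]1[CH:1]=[CH:8]2>>COC(=O)C[c:9]1[c:2](C(=O)OC)[cH:3]o[cH:5]1.[CH:8]#[CH:1]`

The step drawn here, read from left to right, is a retro-Diels-Alder loss of an alkyne from a 7-oxanorbornadiene to a furan.

You can see that C3-C8 and C5-C1 are the two bonds that break. C1 and C8 leave as `C#C`, and C3, C2, C9, C5 and the oxygen stay behind in `COC(=O)Cc1cocc1C(=O)OC`.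

What would you expect from these structures alone? The forecaster reasoned that the new ring would be strongly stabilized, so it expected the transition state to come early. The forecaster reasoned that nothing on C1 or C8 would tell the two ends apart, and it thought the ester groups too remote to weaken one breaking bond much against the other. Both bonds should therefore lengthen together through a single transition state, with no intermediate. The forecaster judged that losing a small alkyne in this way would be possible on heating but not easy.

Now let us walk along the path. Unless something else is named, an energy here is an electronic energy at B3LYP-D3(BJ)/def2-SVP in the gas phase, and a barrier is counted from the minimum at the reactant end of the path. Charges are IAO charges and bond orders are Wiberg bond orders in the IAO basis.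

Keep your eye on C3-C8 and C5-C1: 3% into the stretch of the path in which the bonds change, the electronic energy at B3LYP-D3(BJ)/def2-SVP in the gas phase stands at 6.2 kcal/mol above the minimum at the reactant end of the path; C3-C8 is 1.61 Å long (bond order 0.92), C5-C1 is 1.70 Å long (0.89).

Where does the transition state lie? The transition state lies at 53% of the stretch of the path in which the bonds change. The blind forecast that the transition state would be early does not hold: judged by how far the bond changes have come, the transition state is central.

How high is that point? The calculation finds a barrier in electronic energy above the minimum at the reactant end of the path at B3LYP-D3(BJ)/def2-SVP in the gas phase that comes to 36.4 kcal/mol. Beside it stands a barrier in electronic energy above the minimum at the reactant end of the path at ωB97M-V/def2-TZVP//B3LYP-D3(BJ)/def2-SVP in the gas phase that comes to 41.4 kcal/mol. The blind forecast of 32.0 kcal/mol for the barrier in electronic energy above the minimum at the reactant end of the path at B3LYP-D3(BJ)/def2-SVP in the gas phase lies 4.4 kcal/mol under the calculated value.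

Do the two bonds change together or one after the other? C3-C8 reaches half of its change at 49% of the stretch of the path in which the bonds change, and C5-C1 reaches half of its change at 43% of that stretch. The blind forecast that the two bonds would change together along the path has the numbers leaning against it: they put C5-C1 ahead, though not by enough on every measure for a firm call.

And how many stages does the path have? The forecast that the path would run in one stage holds: along the path the bonds change in one stage.

Now look once more at C3-C8 and C5-C1: 96% into the stretch of the path in which the bonds change, the electronic energy at B3LYP-D3(BJ)/def2-SVP in the gas phase stands at 21.7 kcal/mol above the minimum at the reactant end of the path; C3-C8 is 2.53 Å long (bond order 0.06), C5-C1 is 2.62 Å long (0.06).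

At 96% of that stretch the path is not yet at its end: the energy there lies 10.3 kcal/mol above the minimum at the product end of the path. The calculation gives a reaction energy in electronic energy between the minima at the two ends of the path at B3LYP-D3(BJ)/def2-SVP in the gas phase that comes to 11.4 kcal/mol.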